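`[F-:6].CC(C)C[S@@+:2](C)[CH3:4]`

Today you have two bonds to watch, F6-C4, which has to form, and C4-S2, which has to break, and the reaction as drawn is `[F-:6].CC(C)C[S@@+:2](C)[CH3:4]>>[F:6][CH3:4].CC(C)C[S:2]C`. Take the left side first and read it slowly with me. The anion `[F-:6]` is a single atom, F6, carrying a negative charge, with nothing bonded to it. The cation `CC(C)C[S+:2](C)[CH3:4]` has its positive charge on S2, and S2 holds three carbon groups: the methyl carbon C4, a second methyl group and an isobutyl group.

Now the right side. In `[CH3:4][F:6]` you find C4 bonded to F6, and the molecule is neutral. In `C[S:2]CC(C)C`, S2 holds the second methyl group and the isobutyl group and carries no charge. So S2 has three bonds to carbon on the left and two on the right, while F6 goes from no bond to one. Notice what stays untouched: the isobutyl group and the second methyl group keep their bonds to S2, and C4 carries its three hydrogens on both sides of the arrow. Count the charges as well: one plus and one minus on the left, none on the right.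

The step drawn here, read from left to right, is a bimolecular nucleophilic substitution at an onium salt by an anion.

Before we set out along the path, fix the terms we shall use. The setting, unless another is named: electronic energy, B3LYP-D3(BJ)/ma-def2-SVP (with p functions on hydrogen), a conductor-like polarizable continuum model of acetonitrile, with a barrier measured from the complex of the two partners; the geometries were optimised in that medium too. Bond orders are Wiberg bond orders in the IAO basis.

Three things are open for you now: where the transition state lies, how high the barrier is, and how far the two bonds have changed when you reach that point. Along the path the bonds change in one stage.

Put your eye on the atoms F6, C4 and S2: the point at 3% of the stretch of the path in which the bonds change has an electronic energy at B3LYP-D3(BJ)/ma-def2-SVP (with p functions on hydrogen) in a conductor-like polarizable continuum model of acetonitrile of 9.9 kcal/mol above the complex of the two partners, with 2.35 Å for F6-C4 (bond order 0.06), 1.90 Å for C4-S2 (0.92).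

Where does the transition state lie? The transition state comes at 45% of the stretch of the path in which the bonds change.

How high is the barrier? The climb comes out as a 21.6 kcal/mol barrier at B3LYP-D3(BJ)/ma-def2-SVP (with p functions on hydrogen) in a conductor-like polarizable continuum model of acetonitrile, in electronic energy, above the complex of the two partners. Right beside it stands a 25.3 kcal/mol barrier at ωB97M-V/def2-TZVP//B3LYP-D3(BJ)/ma-def2-SVP (with p functions on hydrogen) in a conductor-like polarizable continuum model of acetonitrile, in electronic energy, above the complex of the two partners.

And how far have the two bonds changed at the transition state? The two forming and breaking bonds have made 42% of their change in bond order at the transition state, on average: by that measure (under 40% early, over 60% late) it is central; where it lies on the way, in per cent of the stretch, is another measure.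

Return now to the two bonds at C4, F6-C4 and C4-S2: the point at 51% of the stretch of the path in which the bonds change has an electronic energy at B3LYP-D3(BJ)/ma-def2-SVP (with p functions on hydrogen) in a conductor-like polarizable continuum model of acetonitrile of 21.3 kcal/mol above the complex of the two partners, with 1.88 Å for F6-C4 (bond order 0.40), 2.34 Å for C4-S2 (0.46). The point at 51% of that stretch is not the path's end: its energy stands 24.9 kcal/mol above the minimum at the product end of the path. The calculation gives a reaction energy of -3.6 kcal/mol at B3LYP-D3(BJ)/ma-def2-SVP (with p functions on hydrogen) in a conductor-like polarizable continuum model of acetonitrile, in electronic energy, between the minima at the two ends of the path.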